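Look at this step with me: `c1(Br)c2ccc[n:4]c2n(C(=O)c2cc(ccc2)C)c1.N(C)C([CH2:7][Cl:3])=O>>Cc1cccc(C(=O)n2c3c(ccc[n+:4]3[CH2:7]C(=O)NC)c(Br)c2)c1.[Cl-:3]`.

The forecaster reasoned that N4, the ring nitrogen, would attack C7 from behind and that chloride would leave. What should that cost? The forecaster reasoned that two neutral partners would have to become an ion pair, and it expected only the partners themselves to ease the growing separation of charge.

What might help? The forecaster expected the amide carbonyl beside C7 to favour the displacement. It thought the amide hydrogen could curl toward the departing chloride, and it thought that the chloride might also find the ring hydrogens.

And what might hurt? The forecaster judged N4 a weakened nucleophile because the acyl group on the neighbouring ring nitrogen and the bromine would draw electron density away. It expected the aroyl group near N4 to get in the way of the approach. The forecaster assumed that the two partners would be well bound to each other, and it expected part of that binding to be lost at the transition state. That loss should raise the barrier.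

The forecaster concluded with one value for the barrier. For the geometry, it expected the carbon-chlorine bond to be stretched at the saddle point, and it expected the forming nitrogen-carbon bond to be clearly longer there than in the product.

Now to the calculation.

What happens here is a displacement of halide from an alkyl halide by a pyridine-type nitrogen.

OrbMol v2 (a neural network potential) yielded energies and structures.

Barriers count from the complex of the two partners, as gas-phase electronic energy, if nothing else is said.

So how high is the step? The calculation arrives at a 41.2 kcal/mol barrier. The blind forecast of 27.0 kcal/mol for the barrier ended up 14.2 kcal/mol too low. The path was traced from a single initial conformer.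

Now look at the two changing bonds in the one picture of the saddle point. GFN2-xTB yielded charges and Wiberg bond orders. How far has each bond changed there? You read off N4-C7 with a bond order of 0.43 at the saddle and C7-Cl3 with a bond order of 0.43.

Then the lengths. What happens to C7-Cl3? Compare C7-Cl3 at 1.79 Å at the start of the path with C7-Cl3 measuring 2.41 Å at the transition state. The guess of 2.30 Å for C7-Cl3 lay 0.11 Å too short.

And the new bond between N4 and C7? The optimised structures have N4-C7 measuring 1.47 Å at the end of the path and N4-C7 at 1.94 Å in the transition state. The forecast of 2.00 Å for N4-C7 turned out 0.06 Å too long. The potential imitates ωB97M-V with def2-TZVPD.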